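What stands on the page? `Br[C:6]1=[CH:3][CH2:7][S:9][CH:1]=[CH:2]1>>Br/[C:6]([CH:3]=[CH2:7])=[CH:2]/[CH:1]=[S:9]`.

The forecaster thought at once of S9-C7 as a long and relatively weak carbon-sulfur bond. It reasoned that cleavage should come easier here than in an oxygen analogue.

Which bonds have to change? The reactant is a six-membered ring with one bromine on it. S9 is bonded to the saturated C7 on one side and to C1 on the other. C1 carries a double bond to C2, and C6, the carbon with the bromine, carries a double bond to C3. On the right of the arrow the ring is open. Read from its methylene end, the chain runs C7, C3, C6, C2, C1, S9, with the bromine still on C6. S9-C7 breaks. S9-C1, C7-C3 and C6-C2 each rise to a double bond, while C3-C6 and C2-C1 each drop to a single bond.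

As drawn, from left to right, this step is a six-electron ring opening of a 2H-thiopyran, in which the bond from sulfur to the saturated ring carbon breaks, to an open-chain thiocarbonyl compound with a cis middle double bond.

What would the open chain cost? The forecaster reasoned that the new carbon-sulfur double bond would be a poor pi bond. It concluded that the opening would run uphill.

What would that mean for the saddle point? The forecaster judged that the barrier would come from a balance of the weak bond against the unfavourable product. It expected the breaking bond to reach a definite stretched length at the transition state. It also expected that transition state to be central.

How high is the barrier? The level is ωB97X-D/def2-TZVP//B3LYP-D3(BJ)/def2-SVP in the gas phase, the energies are given in free energy (low modes after Grimme, 1 atm) and a barrier is counted from the reactant at its lowest located minimum, unless something else is named. The climb from the ring comes out as a 28.6 kcal/mol barrier above the reactant at its lowest located minimum, in free energy (low modes after Grimme, 1 atm) at ωB97X-D/def2-TZVP//B3LYP-D3(BJ)/def2-SVP in the gas phase. The blind forecast of 28.0 kcal/mol for the barrier in free energy (low modes after Grimme, 1 atm) above the reactant at its lowest located minimum at ωB97X-D/def2-TZVP//B3LYP-D3(BJ)/def2-SVP in the gas phase turned out 0.6 kcal/mol too low, which counts as a hit.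

Where does the path end? The open chain stands at a reaction energy that comes to 16.3 kcal/mol between the reactant and the product, each at its lowest located minimum, in free energy (low modes after Grimme, 1 atm) at ωB97X-D/def2-TZVP//B3LYP-D3(BJ)/def2-SVP in the gas phase.

What kind of path connects the two ends? The saddle point carries a single imaginary frequency of 217i cm-1. The path has a single stage.

How far apart are the two atoms of the breaking bond? The optimised structures have S9-C7 at 1.84 Å at the reactant end of the path and S9-C7 at 2.61 Å at the transition state. The forecast of 2.20 Å for S9-C7 turned out 0.41 Å too short.

What happens to the charge on those two atoms? Bond orders are Wiberg bond orders in the IAO basis and charges are IAO charges, at B3LYP-D3(BJ)/def2-SVP. Sulfur carries a charge of 0.19 e on S9 at the reactant end of the path and a charge of -0.01 e on S9 at the transition state. The methylene carbon carries a charge of -0.31 e on C7 at the reactant end of the path and a charge of -0.20 e on C7 at the transition state.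

How far have the bonds come at the saddle point? The breaking bond shows an S9-C7 bond order of 0.30, and S9-C7 stands at 75% of its change in bond order. The three bonds bound for double-bond character show an S9-C1 bond order of 1.61, a C7-C3 bond order of 1.58 and a C6-C2 bond order of 1.46. The two bonds bound for single-bond character show a C3-C6 bond order of 1.30 and a C2-C1 bond order of 1.32. The blind forecast that the transition state would be central does not hold: this is a late transition state.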